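The bonds that have to be made and broken are read from the reaction as drawn: `COC(=O)[C:6]1=[C:5](OC(C)=O)[C@H:9]2O[C@@H:3]1[CH:4]=[CH:2]2>>COC(=O)[C:6]#[C:5]OC(C)=O.o1[cH:9][cH:2][cH:4][cH:3]1`. The step drawn here, read from left to right, is a retro-Diels-Alder loss of an alkyne from a 7-oxanorbornadiene to a furan.

Which bonds break? There are two, C9-C5 and C3-C6. Both are single bonds in the reactant, and each joins a bridgehead carbon to one end of the substituted alkene. No bond forms between atoms that are unbonded in the reactant. What is made lies in the order of bonds already present.

What does the reactant look like? The skeleton of `COC(=O)[C:6]1=[C:5](OC(C)=O)[C@@H:9]2[CH:2]=[CH:4][C@H:3]1O2` is a bicycle of seven atoms, six carbons and one oxygen. C9 and C3 are the bridgeheads, and each bears one hydrogen. Three bridges link them: the oxygen alone, the unsubstituted alkene of C2 and C4, and the substituted alkene of C5 and C6. C2 is bound to C9 and C4 to C3, while C5 is bound to C9 and C6 to C3.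

What sits at the reacting atoms? C5 bears an acetoxy group through its oxygen, and C6 bears a methyl ester through its carbonyl carbon. C2 and C4 each bear one hydrogen. The two bonds that break are therefore different as drawn: C9-C5 lies at the acetoxy end and C3-C6 at the ester end.

How do the remaining bonds change? C6-C5 rises to a triple bond. C9-C2 and C4-C3 each rise to a double bond, and C2-C4 drops to a single bond.

What is new in the products? The alkyne `COC(=O)C#COC(C)=O` carries the ester at one end and the acetoxy group at the other. The furan `[cH:4]1[cH:2][cH:9]o[cH:3]1` is a five-membered ring closed by the oxygen between C9 and C3.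

Barriers from the reactant at its lowest located minimum, in electronic energy, in the gas phase, on geometries optimised at B3LYP-D3(BJ)/def2-SVP. 42.1 kcal/mol at B3LYP/def2-SVP, 42.9 kcal/mol at B3LYP-D3(BJ)/def2-SVP: this step's barrier moves by +0.8 kcal/mol between the two. The class's own record, 153 steps computed alike: a median move of -0.1 kcal/mol, eight of ten from -0.5 kcal/mol to +0.7 kcal/mol: this step lies over the upper end of that span. Between B3LYP/def2-SVP and B3LYP-D3(BJ)/def2-SVP the class's median move is small, -0.1 kcal/mol: on a next step of this class computed alike it is the allowance that counts: 0.8 kcal/mol around the barrier at B3LYP/def2-SVP with the median added, as in eight of ten or more of these steps. Held against this step: the sum, 42.0 kcal/mol, lies 0.9 kcal/mol from the barrier at B3LYP-D3(BJ)/def2-SVP, 42.9 kcal/mol: outside the allowance.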